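`CCC(=O)[C:7](=[CH2:5])[CH2:9][N+:4](C)(C)[O-:6]>>CCC(=O)[C:7]([CH2:5][O:6][N:4](C)C)=[CH2:9]`

`CC(=O)OC[C:7](=[CH2:5])[CH2:9][N+:4](C)(C)[O-:6]>>CC(=O)OC[C:7]([CH2:5][O:6][N:4](C)C)=[CH2:9]`

Read from left to right, both reactions drawn here are of one class: each is a [2,3]-Meisenheimer rearrangement of an allylic amine oxide.

Common to both, the propanoyl member and the acetoxymethyl member: a tertiary amine oxide whose N4 carries two methyl groups, the formally negative O6 and the allyl carbon C9, with N4 formally positive. C9 is bonded to C7, and C7 is double-bonded to the methylene end C5. The bond changes are shared too, so I only need to write them once. C5-O6 forms and C9-N4 breaks, in the same step. C7-C9 rises to a double bond and C5-C7 drops to a single bond.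

The one changed group sits on C7, the middle carbon of the allyl unit. C7 itself forms and breaks no bond, but it is bonded directly to C5 and C9, so the group stands next to both carbons where a bond forms or breaks. In the propanoyl member, the group is a ketone side chain: its carbonyl carbon is bonded straight to C7 and carries an ethyl group. In the acetoxymethyl member, it is a methylene carbon on C7 holding an acetate through the ester oxygen.

Each product is neutral. The dimethylamino nitrogen stays on the oxygen, that oxygen sits on C5, and C9 is the new methylene end on C7. The varied group stays on C7, unchanged.

At 1.0 kcal/mol or less a gap counts as too close to call; the barriers are given in electronic energy, all of them at B3LYP-D3(BJ)/def2-SVP; the geometries come from the gas phase for both media; for either member a barrier is the height above the reactant at its lowest located minimum.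

The propanoyl member's barrier stands at 10.0 kcal/mol and the acetoxymethyl member's at 13.8 kcal/mol in the gas phase; the gap is 3.8 kcal/mol, and the lower barrier is the propanoyl member's.

In a conductor-like polarizable continuum model of acetonitrile one finds a barrier of 14.2 kcal/mol for the propanoyl member and of 19.6 kcal/mol for the acetoxymethyl member; the propanoyl member's is the lower by 5.4 kcal/mol.

With the change of medium the propanoyl member's barrier moves by +4.2 kcal/mol and the acetoxymethyl member's by +5.8 kcal/mol; the gap, the acetoxymethyl member's barrier less the propanoyl member's, goes from +3.8 kcal/mol to +5.4 kcal/mol: a move of 1.6 kcal/mol.

Taking the counted pairs of the class together, 196 pairs of 103 reactions, the same change of medium moves a barrier by 4.2 kcal/mol in the median and a pair's gap by 0.8 kcal/mol, sizes without sign; eight of ten gaps move by 1.4 kcal/mol or less; where the gap is called in the gas phase, in 110 pairs, the order holds in the conductor-like model of acetonitrile in 99, turns in none and is too close to call in 11; this pair is among those counted.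

As for a further pair of this class, the gap in the gas phase stands for the gap in the conductor-like model of acetonitrile, give or take 1.4 kcal/mol in eight cases of ten; against a gap's 0.8 kcal/mol, a barrier's own median move is 4.2 kcal/mol: twice as much or more; these numbers leave aside how near the continuum model comes to the truth.

Worked on this pair: a move of 1.6 kcal/mol, beyond the allowance of 1.4 kcal/mol; the propanoyl member has the lower barrier in the gas phase and in the conductor-like model of acetonitrile alike: the order holds.

How often such an estimate holds was counted on some computed cases of the class; for further cases it may hold less often.

B3LYP-D3(BJ)/def2-SVP puts the gas-phase barriers too low: on the same geometries ωB97M-V/def2-TZVP gives 17.3 kcal/mol for the propanoyl member and 24.7 kcal/mol for the acetoxymethyl member.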